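Drawn as `[CH:7]#[CH:1].C1COC([S:6][OH:5])O1>>C1COC([S@:6]([CH:1]=[CH2:7])=[O:5])O1`, the reaction joins two small molecules. In ethyne, each carbon of the triple bond, C1 and C7, carries one hydrogen and no other group. In the sulfenic acid, the sulfur S6 carries the hydroxyl group, made up of O5 and H5, and on its other side a ring carbon that stands between two oxygens. That ring has five atoms: the two oxygens, the carbon bound to sulfur and a pair of methylene carbons. In the reaction the O5-H5 bond breaks, H5 passes to C7, where the C7-H5 bond forms, and S6 attaches to the other end of the triple bond as the C1-S6 bond forms. In the product, C7 is a methylene end, double-bonded to C1, and C1 bears one hydrogen and the sulfur. S6 bears C1, the ring carbon and O5, now a doubly bound oxygen.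

This reaction's class has a card (the numbers of one class's reactions, counted together), which rests on 38 reactions of our own computing; each is, as drawn, a syn addition of a sulfenic acid to an alkyne over five centres, giving the vinyl sulfoxide; without exception they pair ethyne or a terminal alkyne with methanesulfenic acid or another sulfenic acid; they have 5 to 9 non-hydrogen atoms in all. From member to member of the card the group on the triple bond and the group on the sulfur of a sulfenic acid change. The level is ωB97M-V/def2-TZVP//B3LYP-D3(BJ)/def2-SVP in the gas phase, the energies are electronic, and a barrier counts from the separated molecules. The card's barriers: median 13.2 kcal/mol; eight in ten from 8.6 kcal/mol to 15.7 kcal/mol. For a member left out, the estimate by the others' median lies 1.9 kcal/mol from its calculated barrier on the mean; it comes within two kcal/mol for 61% of the members. For this reaction, left out of the count, the card says 13.1 kcal/mol. This reaction's own calculation finds a barrier of 14.6 kcal/mol. Of the card's barriers eight in ten fill a range, and this one lies inside it. The estimate is 1.5 kcal/mol too low; this miss is smaller than the card's mean error, 1.9 kcal/mol. At the saddle point, C7-H5: between 1.43 Å and 1.59 Å in eight of ten of the card's reactions, 1.45 Å by the card's estimate, 1.49 Å in the calculation; C1-S6: between 2.32 Å and 2.42 Å in eight of ten of the card's reactions, 2.38 Å by the card's estimate, 2.33 Å in the calculation; O5-H5: between 1.08 Å and 1.17 Å in eight of ten of the card's reactions, 1.16 Å by the card's estimate, 1.14 Å in the calculation.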